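`C[N+:6](=[CH2:2])[CH2-:9].CS[C:5]#[C:1]C`

Take the five atoms C2, N6, C9, C5 and C1: they make up the ring in which the bonds change, and every question today is about that ring. Here is the reaction as drawn: `C[N+:6](=[CH2:2])[CH2-:9].CS[C:5]#[C:1]C>>CS[C:5]1=[C:1](C)[CH2:2][N:6](C)[CH2:9]1`. The step drawn here, read from left to right, is a 1,3-dipolar cycloaddition of an azomethine ylide to an alkyne.

Start on the left, with the azomethine ylide `[CH2:2]=[N+:6]([CH2-:9])C`. What do you see? N6 carries a methyl group and the positive formal charge. It is double-bonded to the methylene carbon C2 and single-bonded to C9, and C9 carries the negative formal charge. Now the alkyne `C[C:1]#[C:5]SC`. Which groups does it carry? C5 bears a methylthio group, C1 a methyl group, and the two carbons share a triple bond. On the right stands `CS[C:5]1=[C:1](C)[CH2:2][N:6](C)[CH2:9]1`, a five-membered ring with one nitrogen in it and a methyl group on that nitrogen. Trace that ring atom by atom and you can see what has to change. Two bonds form: C2-C1 and C9-C5. C2-N6 drops to a single bond. C1 and C5 remain joined, now by a double bond, with the methylthio group still on C5 and the methyl group still on C1. C2 and C9 are the two methylene carbons of the ring, one on each side of N6.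

Two conventions, then we walk the path. The level is B3LYP-D3(BJ)/def2-SVP in the gas phase and the energies are given in electronic energy, unless something else is named; a barrier is counted from the complex of the two partners. Also, by bond order is meant the Wiberg bond order in the IAO basis, by charge the IAO charge.

So where on the path does the transition state lie? The transition state comes at 23% of the stretch of the path in which the bonds change. And how far have the two forming bonds come at that point? At the transition state the two forming bonds stand, on average, at 16% of their change in bond order; under 40% counts as early and over 60% as late, so it is early; the per cent of the stretch measures something else, the place on the way. How high does that place it? In the calculation, the step has a barrier of 2.4 kcal/mol in electronic energy above the complex of the two partners at B3LYP-D3(BJ)/def2-SVP in the gas phase. Beside it stands a barrier of 3.2 kcal/mol in electronic energy above the complex of the two partners at ωB97M-V/def2-TZVP//B3LYP-D3(BJ)/def2-SVP in the gas phase. The path runs in one stage.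

Now keep your eye on C2-C1 and C9-C5, the two new bonds. What do they measure further on? On the computed path, 50% of the way along the stretch of the path in which the bonds change the electronic energy at B3LYP-D3(BJ)/def2-SVP in the gas phase lies 5.8 kcal/mol below the complex of the two partners; C2-C1 measures 2.09 Å (bond order 0.55), C9-C5 measures 2.28 Å (0.46).

Look once more at C2, C1, C9 and C5. The calculation has it that 99% of the way along that stretch the energy lies at -60.8 kcal/mol; C2-C1 measures 1.55 Å (bond order 0.96), C9-C5 measures 1.59 Å (0.95). The point at 99% of that stretch is not the path's end: its energy stands 18.0 kcal/mol above the minimum at the product end of the path. The calculation gives a reaction energy in electronic energy between the minima at the two ends of the path at B3LYP-D3(BJ)/def2-SVP in the gas phase that comes to -78.8 kcal/mol.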